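`CS[C:1](=[S:6])[O:4][C@H:3](C(C)=O)[CH2:8]c1ccccc1>>CS[C:1]([SH:6])=[O:4].CC(=O)/[CH:3]=[CH:8]\c1ccccc1`

`CS[C:1](=[S:6])[O:4][C@H:3](C(C)=O)[CH2:8]C(C)C>>CS[C:1]([SH:6])=[O:4].CC(=O)/[CH:3]=[CH:8]\C(C)C`

One class holds both reactions shown: taken from left to right as drawn, either one is a Chugaev elimination.

The single change between the two structures is the group on C8: a phenyl group in the phenyl member, an isopropyl group in the isopropyl member. The left-hand side of each reaction holds one molecule. In it, C1 carries a methylthio group, the sulfur S6 and the oxygen O4; O4 is joined to C3; C3 carries an acetyl group and is bonded to C8; and C8 carries the hydrogen H8 along with the varied group. The right-hand side holds two molecules. One contains C1, O4, S6 and H8 and is the same molecule in both members. The other contains C3 and C8, with the acetyl group on C3, and it differs between the members by the varied group. The H8-S6 bond forms, and it has no counterpart on the left-hand side. The H8-C8 bond breaks, and the C3-O4 bond breaks. C8-C3 rises to a double bond, O4-C1 rises to a double bond, and C1-S6 drops to a single bond. The varied group sits on C8 on both sides, so it stands directly on an atom whose bonds change. On the right-hand side it belongs to the molecule that contains C3 and C8, as a substituent on the new double bond.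

Reaction energies are ranked with their signs, the more negative being the lower, and not ranked at 1.0 kcal/mol or less apart; both reaction energies are defined alike: the difference between the separate, relaxed molecules of the two sides, with the left-hand side subtracted; the reaction energies compared come from the single level B3LYP-D3(BJ)/def2-SVP, for the gas phase; structures are not part of the comparison: reactants and products are those of B3LYP-D3(BJ)/def2-SVP, and so are the harmonic frequencies; in the free energies the temperature is 298.15 K and each molecule is an ideal gas at 1 atm; where one molecule becomes two, vibration is traded for the free motion of a further molecule, and the entropy so gained puts the reaction energy in free energy below the electronic one.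

The phenyl member has a reaction energy of 14.3 kcal/mol in electronic energy, the isopropyl member one of 13.3 kcal/mol; the two differ by 1.0 kcal/mol: too close to call.

In free energy the reaction energy of the phenyl member is -2.3 kcal/mol and that of the isopropyl member -4.4 kcal/mol; the isopropyl member's reaction energy is the lower of the two, by 2.1 kcal/mol.

Subtracting the phenyl member's reaction energy from the isopropyl member's gives the energy of a formal exchange: the isopropyl member's reaction forwards, the phenyl member's backwards.

As the kind of energy changes, the phenyl member's reaction energy shifts by -16.6 kcal/mol, the isopropyl member's by -17.7 kcal/mol; the difference between the two changes by 1.1 kcal/mol, from -1.0 kcal/mol to -2.1 kcal/mol.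

In this class, where 124 pairs of 141 reactions are counted, one reaction energy shifts by 18.4 kcal/mol and a pair's difference by 0.6 kcal/mol (median sizes); in eight pairs out of ten the difference changes by 1.0 kcal/mol at most; a lower member can be named in electronic energy in 96 pairs: in free energy the same member is lower in 85, the other in none, and the call is too close in 11; this pair is one of the pairs counted for the class.

Looking ahead to the next pair of this class, no correction is applied: the difference in electronic energy is taken over in free energy, and eight times out of ten that misses by 1.0 kcal/mol or less; the lower member stays the lower in 85 of 96 pairs that can be ranked; one reaction energy alone shifts by 18.4 kcal/mol in the median, at least double the 0.6 kcal/mol of a difference; whether the harmonic treatment is right in itself, these counts do not say.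

This pair's own difference changes by 1.1 kcal/mol between the two settings, outside the rule's 1.0 kcal/mol; and a ranking is possible in free energy (the isopropyl member lower) but not in electronic energy.

How often such an estimate holds was counted on some computed cases of the class; for further cases it may hold less often.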